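`[H]/N=[C:8](/C)[O:4][CH:1]1C[NH:7]1`

A ring of four reacting atoms, N7, C8, O4 and C1, stands at the saddle point of this step: `[H]/N=[C:8](/C)[O:4][CH:1]1C[NH:7]1>>[H]/N=[C:8](/C)[NH:7]C[CH:1]=[O:4]`. A carbon-nitrogen bond forms, a carbon-nitrogen bond breaks, a carbon-oxygen bond breaks and a carbon-oxygen single bond becomes a double bond: this step and the other members of its class, steps that start from one molecule, taken from two public data sets and computed anew, share this pattern of bonds. For the class it counts which bonds change and which of them share an atom, nothing else in the molecule; no member has more than 10 non-hydrogen atoms. The reactant is a neutral molecule built on a three-membered ring of C1, N7 and one methylene carbon. N7, the ring nitrogen, carries one hydrogen and is bonded to both ring carbons. C1 carries one hydrogen and, outside the ring, O4. O4 links C1 to C8, the central carbon of an imidate group, which bears a methyl group and a double bond to an unlabelled nitrogen with its own hydrogen. In the reactant N7 and C8 share no bond; O4 and C1 lie between them. The new bond is N7-C8, and C8-O4 breaks in the same step. N7-C1 breaks as well, which opens the three-membered ring, and C1-O4 rises to a double bond. The product is an open chain in which N7 links C8, now the carbon of an amidine group, to the methylene carbon, and C1 is the carbon of an aldehyde group with O4 as its oxygen. The two barriers are taken from the minimum at the reactant end of the path; one level serves throughout, B3LYP-D3(BJ)/def2-SVP in the gas phase, for geometries and harmonic frequencies too; in this class one molecule passes through the saddle point. Zero-point energy is what a molecule's vibrations keep at absolute zero; a barrier takes in its change from starting point to saddle point. -2.2 kcal/mol: that is the correction of this step, whose barrier is 43.7 kcal/mol in electronic energy and 41.5 kcal/mol with zero-point energy. Counted over 123 of the class's steps, the correction has a median of -1.9 kcal/mol; the middle four fifths reach from -2.9 kcal/mol to -1.2 kcal/mol; the step told here lies inside that range. Taking 1.9 kcal/mol off the electronic barrier of each of these steps gave the one with zero-point energy to within 1.0 kcal/mol in at least four cases in five: the margin to keep. Applied here the rule yields 41.8 kcal/mol, the calculation 41.5 kcal/mol; that leaves 0.3 kcal/mol, which is inside the margin.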